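`C1CC[CH:5]=[N+:3]([O-:9])C1.C[C:8]#[C:6]c1ccoc1`

The ring in which the bonds change holds five atoms at the saddle point, C5, N3, O9, C8 and C6, in the reaction `C1CC[CH:5]=[N+:3]([O-:9])C1.C[C:8]#[C:6]c1ccoc1>>C[C:8]1=[C:6](c2ccoc2)[C@H:5]2CCCC[N:3]2[O:9]1`. In `[O-:9][N+:3]1=[CH:5]CCCC1`, a six-membered ring holds N3 and C5, joined by a double bond; N3 carries a formal positive charge, and O9, bonded to N3, carries a formal negative one. In `C[C:8]#[C:6]c1ccoc1`, C6 and C8 share a triple bond; C8 bears a methyl group and C6 a furan ring. Two bonds form, C5-C6 and O9-C8. C5-N3 drops to a single bond, and C6-C8 is drawn as a double bond in `C[C:8]1=[C:6](c2ccoc2)[C@H:5]2CCCC[N:3]2[O:9]1`. The formal charges are gone from the drawn product, where a new five-membered ring shares C5-N3 with the six-membered ring. As drawn, from left to right, this step is a 1,3-dipolar cycloaddition of a nitrone to an alkyne.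

The saddle point and the minima on both sides were optimised at B3LYP-D3(BJ)/def2-SVP, and every other level named below is a single point on those geometries. Here the level is B3LYP-D3(BJ)/def2-SVP in the gas phase, energies are told in electronic energy and a barrier is measured from the separated molecules, save where something else is named. How high is the barrier at the geometry's own level, what do the single points give for the same saddle point, and how large is each shift between them?

The step has a barrier that comes to 5.4 kcal/mol in electronic energy above the separated molecules at B3LYP-D3(BJ)/def2-SVP in the gas phase. Turning to the single points, the calculation assigns the step a barrier that comes to 15.1 kcal/mol in electronic energy above the separated molecules at B3LYP/6-31G(d)//B3LYP-D3(BJ)/def2-SVP in the gas phase. Next comes a barrier that comes to 9.6 kcal/mol in electronic energy above the separated molecules at M06-2X/6-311+G(d,p)//B3LYP-D3(BJ)/def2-SVP in the gas phase. The remaining single point yields a barrier that comes to 8.4 kcal/mol in electronic energy above the separated molecules at PBE0-D3(BJ)/def2-TZVP//B3LYP-D3(BJ)/def2-SVP in the gas phase.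

What separates the two sides of the drawn equation, with both bonds closed and the relaxed product in hand? The geometry's own level assigns the step a reaction energy of -48.2 kcal/mol in electronic energy between the separate, relaxed molecules of the two sides at B3LYP-D3(BJ)/def2-SVP in the gas phase. The single points then supply the other values, beginning with a reaction energy of -39.7 kcal/mol in electronic energy between the separate, relaxed molecules of the two sides at B3LYP/6-31G(d)//B3LYP-D3(BJ)/def2-SVP in the gas phase. Next stands a reaction energy of -48.4 kcal/mol in electronic energy between the separate, relaxed molecules of the two sides at M06-2X/6-311+G(d,p)//B3LYP-D3(BJ)/def2-SVP in the gas phase. The series closes with a reaction energy of -49.6 kcal/mol in electronic energy between the separate, relaxed molecules of the two sides at PBE0-D3(BJ)/def2-TZVP//B3LYP-D3(BJ)/def2-SVP in the gas phase.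

There remains the question of how far each barrier lies from the value at the geometry's own level. Taking the levels in the same order as above, going from B3LYP-D3(BJ)/def2-SVP to B3LYP/6-31G(d)//B3LYP-D3(BJ)/def2-SVP, in electronic energy in the gas phase, raises the barrier, counted from the separated molecules, by 9.7 kcal/mol. Next in that order, going from B3LYP-D3(BJ)/def2-SVP to M06-2X/6-311+G(d,p)//B3LYP-D3(BJ)/def2-SVP, in electronic energy in the gas phase, raises the barrier, counted from the separated molecules, by 4.2 kcal/mol. Finally, going from B3LYP-D3(BJ)/def2-SVP to PBE0-D3(BJ)/def2-TZVP//B3LYP-D3(BJ)/def2-SVP, in electronic energy in the gas phase, raises the barrier, counted from the separated molecules, by 3.0 kcal/mol.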